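`C/[CH:4]=[CH:7]/CO.Clc1ccc([C:6](=[O:2])[O:10][OH:5])cc1>>C[C@@H:4]1[C@@H:7](CO)[O:5]1.Clc1ccc([C:6]([OH:2])=[O:10])cc1`

`C/[CH:4]=[CH:7]/CO.CC(C)[C:6](=[O:2])[O:10][OH:5]>>C[C@H:4]1[C@H:7](CO)[O:5]1.CC(C)[C:6]([OH:2])=[O:10]`

The pair shown is made of two reactions of a single class: from left to right as drawn, an epoxidation of an alkene by a peracid (the Prilezhaev reaction) each time.

The 4-chlorophenyl member and the isopropyl member share one alkene on the left-hand side, with the double bond C4-C7, a methyl group on C4 and a hydroxymethyl group on C7. Beside it stands a peracid in each member, its chain running from C6, double-bonded to O2, through O10 and O5 to H5. Each right-hand side holds an epoxide, a three-membered ring of two carbons and one oxygen, and a carboxylic acid. The bonds new on the right-hand side are C4-O5, C7-O5 and O2-H5; the bonds that are gone are O5-H5 and O5-O10. C4-C7 drops to a single bond. At the acid carbon, C6-O2 drops to a single bond and O10-C6 rises to a double bond. The one group that is changed stands on C6: in the 4-chlorophenyl member it is a benzene ring with chlorine para to the ring carbon bonded to C6, and in the isopropyl member it is an isopropyl group bonded through its central carbon. On both sides this group sits on an atom whose bonds change, C6 of the peracid on the left-hand side and C6 of the acid on the right-hand side. O5 lies further off along the peracid chain, beyond O10. C4 and C7 belong to the other molecule on the left-hand side and to the epoxide on the right-hand side.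

Only the medium changes; the reaction energies stay electronic and at B3LYP-D3(BJ)/def2-SVP; right-hand side less left-hand side, taken between the separate, relaxed molecules of the two sides: that is either member's reaction energy; reaction energies are ranked with their signs, the more negative being the lower, and not ranked at 1.0 kcal/mol or less apart; structures are not part of the comparison: reactants and products are the gas-phase ones in both media.

The 4-chlorophenyl member's reaction energy in the gas phase amounts to -53.5 kcal/mol, the isopropyl member's to -52.4 kcal/mol; the 4-chlorophenyl member's reaction energy is the lower of the two, by 1.1 kcal/mol.

For the reaction energy in a conductor-like polarizable continuum model of toluene the calculation returns -54.5 kcal/mol for the 4-chlorophenyl member and -53.2 kcal/mol for the isopropyl member; the difference comes to 1.3 kcal/mol, and the lower value belongs to the 4-chlorophenyl member.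

On paper, the isopropyl member's reaction forwards and the 4-chlorophenyl member's backwards add up to an exchange, whose energy is the isopropyl member's reaction energy less the 4-chlorophenyl member's.

The step from the gas phase to the conductor-like model of toluene changes the reaction energy of the 4-chlorophenyl member by -1.0 kcal/mol and that of the isopropyl member by -0.8 kcal/mol; that takes the difference from +1.1 kcal/mol to +1.3 kcal/mol: a change of 0.2 kcal/mol.

In this class, where 570 pairs of 412 reactions are counted, a pair's difference changes by a median of 0.2 kcal/mol, against 1.5 kcal/mol for a reaction energy alone, both as sizes; in eight pairs out of ten the change is 0.5 kcal/mol or less; 314 pairs can be ranked in the gas phase, and in the conductor-like model of toluene the ranking is unchanged in 302, reversed in none and lost, as too close, in 12; that count includes this pair.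

On a further pair from this class, the difference in the gas phase serves as the estimate in the conductor-like model of toluene, to within 0.5 kcal/mol eight times out of ten; the lower member stays the lower in 302 of 314 pairs that can be ranked; single reaction energies are shifted at least twice as much, 1.5 kcal/mol against 0.2 kcal/mol in the median; the accuracy of the continuum model is not what these counts test.

Carried over unchanged, this pair's difference would be off by 0.2 kcal/mol, within the 0.5 kcal/mol allowed; and the 4-chlorophenyl member keeps the lower reaction energy from the gas phase to the conductor-like model of toluene.

How often such an estimate holds was counted on some computed cases of the class; for further cases it may hold less often.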